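The cyanomethyl member: `[N-:8]=[N+:6]=[O:1].C/[CH:2]=[CH:5]\CC#N>>C[C@@H:2]1[N:8]=[N:6][O:1][C@@H:5]1CC#N`

The trifluoromethoxy member: `[N-:8]=[N+:6]=[O:1].C/[CH:2]=[CH:5]\OC(F)(F)F>>C[C@@H:2]1[N:8]=[N:6][O:1][C@@H:5]1OC(F)(F)F`

Read from left to right, both reactions drawn here are of one class: each is a 1,3-dipolar cycloaddition of nitrous oxide to an alkene.

Swap one group and you go from one drawing to the other: the cyanomethyl member has a cyanomethyl group on C5 of the alkene, and the trifluoromethoxy member has a trifluoromethoxy group there. Everything else in the two drawings is shared. The first molecule in both is a three-atom chain with oxygen O1 at one end, N8 at the other and N6 in the middle; N6 carries a formal plus charge and N8 a formal minus charge. The second molecule is an alkene with a C5-C2 double bond and a methyl group on C2. Two bonds form in both reactions, O1-C5 and N8-C2. The C5-C2 double bond drops to a single bond, and O1-N6 drops to a single bond as well. No bond breaks as drawn, and no atom leaves. The changed group sits right on a reacting atom: C5 is the carbon that takes up O1. The cyanomethyl group is attached there through its methylene carbon, the trifluoromethoxy group through its oxygen. Each product is a neutral five-membered ring running O1, N6, N8, C2, C5, with the methyl group on C2 and the changed group still on C5.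

One set of geometries, from B3LYP-D3(BJ)/def2-SVP, serves both kinds of energy, and the harmonic frequencies come from there too; either member's barrier starts from the separated molecules; a gap is called only where it is larger than 1.0 kcal/mol; the level B3LYP-D3(BJ)/def2-SVP and the gas phase apply to every barrier here; a free energy here means 298.15 K and an ideal gas at 1 atm for every molecule; the free energy, unlike the electronic energy, counts that two separate molecules give up free motion to reach one saddle point.

The barriers in electronic energy are 23.3 kcal/mol for the cyanomethyl member and 24.8 kcal/mol for the trifluoromethoxy member; between the two lies a gap of 1.5 kcal/mol, the cyanomethyl member being the lower.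

The cyanomethyl member comes to a barrier of 35.7 kcal/mol in free energy, the trifluoromethoxy member to one of 37.0 kcal/mol; between the two lies a gap of 1.3 kcal/mol, the cyanomethyl member being the lower.

The cyanomethyl member's barrier moves by +12.4 kcal/mol from electronic energy to free energy, the trifluoromethoxy member's by +12.2 kcal/mol; taken as the trifluoromethoxy member's barrier less the cyanomethyl member's, the gap is +1.5 kcal/mol in electronic energy and +1.3 kcal/mol in free energy, a move of 0.2 kcal/mol.

For the 214 pairs counted in this class, which 201 reactions make up, a single barrier moves by a median of 12.1 kcal/mol, the gap of a pair by a median of 0.3 kcal/mol, signs left aside; eight of ten gaps stay within 0.7 kcal/mol; among the 120 pairs with a called gap in electronic energy the order is the same in free energy for 103, the other way round for none and too close to call for 17; this pair is among those counted.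

If a further pair of this class is in question, what the gap is in electronic energy serves as the estimate in free energy, and eight of ten stay within 0.7 kcal/mol of that; a single barrier is another matter: its median move, 12.1 kcal/mol, is at least twice the gap's, 0.3 kcal/mol; these numbers leave aside how near the harmonic treatment comes to the truth.

This pair's gap moves by 0.2 kcal/mol, within the allowance of 0.7 kcal/mol; the pair's order holds: the cyanomethyl member has the lower barrier in electronic energy and in free energy.

How often such an estimate holds was counted on some computed cases of the class; for further cases it may hold less often.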